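On seeing the two structures, the forecaster thought of a cycloaddition of a three-atom dipole across a triple bond, and it reasoned that both new bonds would close in one step. The drawn structures give the frame. Partner A is `[CH:9]#[N+:6][O-:4]`, which bears O4, N6 and C9, and partner B is `COC(=O)[C:5]#[C:3]C(C)(C)C`, which bears C3 and C5. In partner B, C5 carries the methyl ester group and C3 carries the tert-butyl group. In partner A, C9 bears the only hydrogen, N6 stands in the middle with a formal positive charge, and O4 is the terminal atom with a formal negative charge. The product `COC(=O)[c:5]1[cH:9][n:6][o:4][c:3]1C(C)(C)C` is a five-membered ring in which C9 is joined to C5 and O4 is joined to C3.

The forecaster mistook the carbon end of the dipole for its nucleophilic end, which in a nitrile oxide is the oxygen. It also mistook C5, the alkyne carbon meeting the carbon end, for the electrophilic one of the conjugated ester system, which is in fact C3, and so thought that the carbon-carbon contact should be the tighter of the two at the saddle point. Following its mistaken view of the dipole, the forecaster judged the oxygen to be the weaker nucleophile. It expected the large alkyl group next to the oxygen's target carbon to keep that contact open, so the carbon-oxygen distance should be the more stretched one. For the barrier, the forecaster argued that a small parent dipole should react readily with an alkyne bearing an ester. It also expected that bending the dipole toward an alkyne would cost energy, and that the tert-butyl group would add something at the oxygen end. The forecaster concluded that the saddle point would lie early, since both new bonds should still be long against their final lengths and the energy release of ring formation should still be outstanding.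

Now the calculation. The reacting atoms form a ring of five atoms at the transition state, and the path has a single stage. The geometry comes before the energies. On the carbon side, the optimised saddle point has C9-C5 at 2.22 Å at the transition state, against C9-C5 at 1.43 Å at the product end of the path. For this distance, the blind forecast of 2.20 Å for C9-C5 at the transition state came out 0.02 Å too short, which counts as a hit. On the oxygen side the same structure shows O4-C3 at 2.50 Å, while the ring ends with O4-C3 at 1.34 Å at the product end of the path. The blind forecast of 2.60 Å for O4-C3 at the transition state came out 0.10 Å too long, which counts as a hit.

How much bonding do these distances carry? A convention is needed here: bond orders are Wiberg bond orders in the IAO basis and charges are IAO charges, at B3LYP-D3(BJ)/def2-SVP. In these terms, the bond order of O4-C3 at the transition state, 0.16, is smaller than that of C9-C5, 0.25. The triple bond of partner B appears as C5-C3 with a bond order of 2.49 at the transition state, and within partner A the calculation finds C9-N6 with a bond order of 2.20 and N6-O4 with a bond order of 1.43. Set against the whole change from reactant to product, the two forming bonds have made 17% of their change in bond order on average. As to the place of the saddle point on the path, the blind forecast that the transition state would be early holds: the saddle point is early.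

The energies remain, and they too need a convention: barriers are counted from the complex of the two partners; unless something else is named they are given in electronic energy, in the gas phase, at PBE0-D3(BJ)/def2-TZVP//B3LYP-D3(BJ)/def2-SVP. What does it cost to bring each partner into its shape at the saddle point? In the decomposition, the 14.1 kcal/mol of electronic energy to distort partner A, the 8.4 kcal/mol of electronic energy to distort partner B and the electronic interaction energy of -14.1 kcal/mol between them add up to the barrier of 8.4 kcal/mol in electronic energy above the separated molecules at B3LYP-D3(BJ)/def2-SVP in the gas phase. Ring closure ends with a reaction energy of -84.1 kcal/mol in electronic energy between the minima at the two ends of the path at PBE0-D3(BJ)/def2-TZVP//B3LYP-D3(BJ)/def2-SVP in the gas phase. The climb itself comes out as a 17.4 kcal/mol barrier in electronic energy above the complex of the two partners at PBE0-D3(BJ)/def2-TZVP//B3LYP-D3(BJ)/def2-SVP in the gas phase. Against this number, the blind forecast of 12.0 kcal/mol for the barrier in electronic energy above the complex of the two partners at PBE0-D3(BJ)/def2-TZVP//B3LYP-D3(BJ)/def2-SVP in the gas phase came out 5.4 kcal/mol too low.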